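At the reactant end of the path stands `[H]/N=[C:3](/N)[O:9]/[N:5]=[N:2]/[H]`, with every bond still as drawn. The carbon C3 carries an imino group and an amino group, and it is joined through the oxygen O9 to the nitrogen N5, which in turn holds a double bond to N2. The product is `[H]/N=[C:3](N)\[N+:5](=[N:2]/[H])[O-:9]`. There the same carbon is attached directly to N5, the oxygen hangs on N5 alone with a formal negative charge, and N5 bears the formal positive charge. Written as one line, the step is `[H]/N=[C:3](/N)[O:9]/[N:5]=[N:2]/[H]>>[H]/N=[C:3](N)\[N+:5](=[N:2]/[H])[O-:9]`.

Reading the two structures against each other, two bonds change as drawn. C3-N5 forms. C3-O9 breaks. The carbon moves from the oxygen to the neighbouring nitrogen, so the three reacting atoms C3, O9 and N5 make up a ring of three atoms at the transition state. The amino and imino groups stay on C3 throughout, and N2 keeps its hydrogen.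

Several questions are open for this case. Where do the atoms stand at the start of the stretch in which the bonds change, and what is the energy there? Where on that stretch does the transition state lie? How far has each of the two bonds come at that point? How high is the barrier, and what does a second level of theory make of it?

Two conventions are needed at this point. For the energies, what follows is electronic energy at B3LYP-D3(BJ)/def2-SVP in the gas phase wherever nothing else is named, with each barrier counted from the minimum at the reactant end of the path. For the bonding, by bond order is meant the Wiberg bond order in the IAO basis, by charge the IAO charge.

The place to look at the start is the triangle itself, with the distance from C3 to N5 across it set against the bond from C3 to O9. The calculation gives that at 1% of the stretch of the path in which the bonds change the electronic energy at B3LYP-D3(BJ)/def2-SVP in the gas phase is 13.7 kcal/mol above the minimum at the reactant end of the path, with C3-N5 at 2.10 Å (bond order 0.02), C3-O9 at 1.43 Å (0.88).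

The next thing to follow is the same pair of distances at the top of the profile. On its position, the transition state comes at 59% of the stretch of the path in which the bonds change. In the calculation, at 59% of the stretch of the path in which the bonds change the electronic energy at B3LYP-D3(BJ)/def2-SVP in the gas phase is 52.5 kcal/mol above the minimum at the reactant end of the path, with C3-N5 at 1.81 Å (bond order 0.39), C3-O9 at 1.89 Å (0.31). As for the character of this saddle point, judged by how far the bond changes have come, the transition state is late. On the standing of the two bonds there, C3-O9 is further along than C3-N5 at the transition state. Their midpoints are located separately: C3-O9 reaches half of its change at 46% of the stretch of the path in which the bonds change, and C3-N5 reaches half of its change at 60% of that stretch. As to the form of the profile, the path has a single stage.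

What remains is the height of the climb. The calculation gives a 52.5 kcal/mol barrier in electronic energy above the minimum at the reactant end of the path at B3LYP-D3(BJ)/def2-SVP in the gas phase. A single-point energy on the same geometries gives a 56.1 kcal/mol barrier in electronic energy above the minimum at the reactant end of the path at ωB97M-V/def2-TZVP//B3LYP-D3(BJ)/def2-SVP in the gas phase.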